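Stay with me at the reactant end of the path, where every bond still stands as drawn. Here is the change you have on the board: `Fc1ccccc1[C:9]#[CH:2].C1CO[BH:8]O1>>Fc1ccccc1[C:9](=[CH2:2])[B:8]1OCCO1`. Read the left side slowly. The first partner is a benzene ring with a fluorine on one carbon. On the neighbouring ring carbon sits a two-carbon chain in which C9 and C2 are joined by a triple bond. C9 is the carbon attached to the ring, and C2 is the terminal carbon, carrying one hydrogen of its own. The second partner is a five-membered ring of two oxygens, two carbons and a boron. That boron is B8, it is bonded to both ring oxygens, and its third bond goes to H8.

As drawn, from left to right, this step is a hydroboration of an alkyne by a free monomeric borane, boron and hydrogen adding to one side over four centres.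

Now count what you have to do to the drawing. You write a new bond between C9 and B8: C9-B8 forms. You write a new bond between C2 and H8: C2-H8 forms as well. B8-H8 breaks, so H8 passes from boron to the terminal carbon, and boron ends up on the carbon that bears the fluorinated ring. C9-C2, drawn triple on the left, is drawn double on the right. On the right, C2 carries two hydrogens, and one of them is the former H8. The ring around B8 is drawn the same on both sides.

Two conventions for what comes next. Unless something else is named, barriers are counted from the complex of the two partners and given in electronic energy, in the gas phase, at B3LYP-D3(BJ)/def2-SVP. The bond orders are of Wiberg's kind, in the IAO basis and the charges are IAO charges. The path has a single stage.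

Now walk the path, with your eye on B8 and its two partners, C9 and H8. Once 23% of the stretch of the path in which the bonds change lies behind, the electronic energy at B3LYP-D3(BJ)/def2-SVP in the gas phase has come to 28.5 kcal/mol above the complex of the two partners; C9-B8 measures 2.18 Å (bond order 0.21), C2-H8 measures 2.17 Å (0.01), B8-H8 measures 1.21 Å (0.88).

Where does the transition state lie? The transition state lies at 52% of the stretch of the path in which the bonds change.

How high is that saddle point? The calculation gives a barrier that comes to 37.8 kcal/mol above the complex of the two partners, in electronic energy at B3LYP-D3(BJ)/def2-SVP in the gas phase. Beside it stands a barrier that comes to 39.3 kcal/mol above the complex of the two partners, in electronic energy at ωB97M-V/def2-TZVP//B3LYP-D3(BJ)/def2-SVP in the gas phase.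

Is that transition state early or late? At the transition state the three forming and breaking bonds stand, on average, at 34% of their change in bond order; under 40% counts as early and over 60% as late, so it is early; the per cent of the stretch measures something else, the place on the way.

Turn to C9-B8 and C2-H8 at that saddle point. At the transition state, C2-H8 is less advanced than C9-B8.

Now go on past the saddle point and look at H8 with its two neighbours, B8 and C2. Once 74% of the stretch of the path in which the bonds change lies behind, the electronic energy at B3LYP-D3(BJ)/def2-SVP in the gas phase has come to 18.0 kcal/mol above the complex of the two partners; C9-B8 measures 1.57 Å (bond order 0.79), C2-H8 measures 1.17 Å (0.70), B8-H8 measures 1.55 Å (0.20).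

From the point at 74% of that stretch the energy has 61.4 kcal/mol yet to fall to the minimum at the product end of the path. The step as a whole has a reaction energy that comes to -43.4 kcal/mol between the minima at the two ends of the path, in electronic energy at B3LYP-D3(BJ)/def2-SVP in the gas phase.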